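How high is the barrier of the step `CS[C:6](=[S:1])[O:5][c:8]1cccc(Cl)c1>>CS[C:6]([S:1][c:8]1cccc(Cl)c1)=[O:5]`, and what margin does a further step of its class call for?

The reactant is `CS[C:6](=[S:1])[O:5][c:8]1cccc(Cl)c1`. C6 carries three groups: a methylthio group on a single bond, S1 on a double bond and O5 on a single bond. S1 has no other neighbour, whereas O5 joins C6 to C8, a carbon of a six-membered benzene ring. C8 has O5 and two ring carbons as its neighbours; both of these ring carbons carry hydrogen, and the chlorine stands meta to C8. Both sides of the arrow hold the same atoms, and neither side carries a formal charge.

The step drawn here, read from left to right, is a 1,3 shift of an aryl group from oxygen to sulfur in O-aryl thiono compounds.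

The ring carbon C8 exchanges one neighbour for another: the C8-O5 bond breaks and the C8-S1 bond forms. At C6, O5-C6 rises to a double bond and C6-S1 drops to a single bond. The product `CS[C:6](=[O:5])[S:1][c:8]1cccc(Cl)c1` has a carbonyl group at C6, with O5 as its oxygen, and S1 as the link from C6 to the ring.

In this class one molecule passes through the saddle point; its barriers here are measured from the reactant at its lowest located minimum, at B3LYP-D3(BJ)/def2-SVP, on that level's own geometries and harmonic frequencies, the gas ideal at 1 atm, 298.15 K. The Gibbs free energy of activation is the electronic barrier plus the changes in zero-point energy and thermal enthalpy, plus the entropy term, which is minus the temperature times the change in entropy. This step's barrier is 39.9 kcal/mol in electronic energy and 39.0 kcal/mol in free energy: a correction of -0.9 kcal/mol. Four in five corrections among 253 counted steps of this class fall between -1.8 kcal/mol and -0.4 kcal/mol; the median is -1.1 kcal/mol; the step told here lies inside that range. The class's lesson for a further step: electronic barrier less 1.1 kcal/mol for the barrier in free energy; a margin of 0.7 kcal/mol covered at least four in five counted steps. For this step the median correction gives 38.8 kcal/mol, the computed barrier 39.0 kcal/mol: a gap of 0.2 kcal/mol, inside the margin.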